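The forecaster's first thought on seeing the structures went to the reacting ends of each molecule. What exactly is drawn has to be settled before anything else: `C1CC1[N+:1](=[CH2:9])[O-:2].C[C:3]#[C:7]c1ccccc1F>>C[C:3]1=[C:7](c2ccccc2F)[CH2:9][N:1](C2CC2)[O:2]1`.

The step drawn here, read from left to right, is a 1,3-dipolar cycloaddition of a nitrone to an alkyne.

Partner A is `[CH2:9]=[N+:1]([O-:2])C1CC1`, which bears N1, O2 and C9, and partner B is `C[C:3]#[C:7]c1ccccc1F`, which bears C3 and C7.

In partner A, N1 carries the cyclopropyl group and C9 is a bare methylene end. In partner B, C7 bears the ortho-fluorophenyl group and C3 bears the methyl group. C9-C7 forms and O2-C3 forms, and the product is a five-membered ring holding N1, O2, C3, C7 and C9.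

What would somebody with only these drawings say about the climb? The forecaster reasoned that the linear alkyne must bend toward the product alkene. It thought the conjugation of the aryl group would raise the cost of that bending. It also expected the aryl group and the substituent at C3 to push the barrier upward. And the geometry of the saddle point? The forecaster argued that the two ends should differ. It expected the carbon-carbon distance to be the shorter of the two because of a larger orbital coefficient on C9 and the ortho-fluorophenyl group on C7. The oxygen-carbon distance to the methyl-bearing C3 should be the longer one. The forecaster reasoned that a strongly exothermic step should pass through an early transition state with the new bonds still long.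

Each of these claims needs testing, and a sceptic begins by asking whether a single saddle point exists at all. The optimised saddle point carries a single imaginary frequency of 393i cm-1, and along the path the bonds change in one stage.

How high is it? An energy means little until its terms are fixed, and here the level is PBE0-D3(BJ)/def2-TZVP//B3LYP-D3(BJ)/def2-SVP in the gas phase, the energies are given in electronic energy and a barrier is counted from the separated molecules, unless something else is named. A smaller basis gives the first figure, a barrier that comes to 8.3 kcal/mol in electronic energy above the separated molecules at B3LYP-D3(BJ)/def2-SVP in the gas phase. Then comes a barrier that comes to 11.4 kcal/mol in electronic energy above the separated molecules at PBE0-D3(BJ)/def2-TZVP//B3LYP-D3(BJ)/def2-SVP in the gas phase. The blind forecast of 15.0 kcal/mol for the barrier in electronic energy above the separated molecules at PBE0-D3(BJ)/def2-TZVP//B3LYP-D3(BJ)/def2-SVP in the gas phase lies 3.6 kcal/mol over the calculated value.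

What lies at the far end of the step? The two sides are separated by a reaction energy of -52.1 kcal/mol in electronic energy between the separate, relaxed molecules of the two sides at PBE0-D3(BJ)/def2-TZVP//B3LYP-D3(BJ)/def2-SVP in the gas phase.

What does it cost to bring each molecule into shape for the encounter? The electronic distortion energy of partner A at B3LYP-D3(BJ)/def2-SVP in the gas phase, 13.0 kcal/mol, and that of partner B, 13.2 kcal/mol, are about the same. Opposite that cost stands an electronic interaction energy of -17.8 kcal/mol between the two distorted partners at the transition state at B3LYP-D3(BJ)/def2-SVP in the gas phase.

Which pair of frontier orbitals lies closer? The gap from the HOMO of partner A to the LUMO of partner B at B3LYP-D3(BJ)/def2-SVP, 5.1 eV, is smaller than the gap from the HOMO of partner B to the LUMO of partner A at B3LYP-D3(BJ)/def2-SVP, 5.6 eV.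

Now the contacts themselves, one at a time. The optimised structure has a C9-C7 distance of 2.18 Å at the transition state. The forecast of 2.20 Å for C9-C7 is 0.02 Å longer than the calculated value and counts as a hit.

For the carbon-oxygen contact the structure has an O2-C3 distance of 2.08 Å. The forecast of 2.40 Å for O2-C3 is 0.32 Å longer than the calculated value. The guess that the carbon-carbon distance would be the shorter of the two does not hold.

How much distance remains to be covered? The path ends with a C9-C7 distance of 1.52 Å at the product end of the path and an O2-C3 distance of 1.37 Å.

Distances alone leave open how far the electrons have moved, and for that question the bond orders are of Wiberg's kind, in the IAO basis and the charges are IAO charges, at B3LYP-D3(BJ)/def2-SVP. Across the two molecules, partner A has given up 0.04 e of charge at the transition state, and partner B has taken up 0.04 e of charge at the transition state.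

What of the bonds? The saddle point has a bond order of 0.34 for C9-C7 at the transition state and a bond order of 0.32 for O2-C3. C9-C7 has made 35% of its change in bond order, and O2-C3 has made 31% of its change in bond order. The two forming bonds have made 33% of their change in bond order on average. At the transition state, C9-C7 and O2-C3 are about equally far along, and the calculation attaches a synchronicity of 0.94 at the transition state.

That leaves the position of the saddle point along the path: the blind forecast that the transition state would be early holds: the transition state is early.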